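The 4-fluorophenyl member is `Fc1ccc([C:4]2=[C:9](F)[C:7](=[O:5])[C:1](=[O:2])[O:6]2)cc1>>[O+:2]#[C-:1].Fc1ccc([C:4](=[O:6])[C:9](F)=[C:7]=[O:5])cc1` and the oxazol-2-yl member is `F[C:9]1=[C:4](c2ncco2)[O:6][C:1](=[O:2])[C:7]1=[O:5]>>[O+:2]#[C-:1].F[C:9]([C:4](c1ncco1)=[O:6])=[C:7]=[O:5]`. As drawn, from left to right, either reaction is a loss of carbon monoxide from a furan-2,3-dione to an alpha-oxoketene.

One thing differs between the two structures: the group on C4, a 4-fluorophenyl ring in the 4-fluorophenyl member and an oxazol-2-yl ring in the oxazol-2-yl member. The rest is the same five-membered ring, with the same labels. Going round it: C1 bears the carbonyl oxygen O2 and is bonded to the ring oxygen O6 and to C7; C7 bears the carbonyl oxygen O5 and is bonded to C9; C9 carries a fluorine and is double-bonded to C4; C4 is bonded to O6, which completes the ring. In the 4-fluorophenyl member the group is a benzene ring with a fluorine para to the point of attachment. In the oxazol-2-yl member it is a five-membered ring joined through the carbon between its nitrogen and its oxygen.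

In both reactions, as drawn, O6-C1 breaks and C1-C7 breaks, and no new bond forms. O6-C4 rises to a double bond, C9-C4 drops to a single bond, C7-C9 rises to a double bond, and C1-O2 rises to a triple bond. The changed group stands on C4: C4 is no end of a breaking bond, and it is next to O6, which is one. C1 leaves with O2 as carbon monoxide. The rest opens into a chain: C4 is now a ketone carbon, carrying O6 and the group, and is bonded to C9, which keeps its fluorine; C7 and O5 form the ketene end on C9.

The geometries come from the gas phase for both media; which barrier is the lower is said only for gaps over 1.0 kcal/mol; electronic energy and the level B3LYP-D3(BJ)/def2-SVP apply to every barrier here; a barrier means, for both members, the height above the reactant at its lowest located minimum. In the gas phase the barrier is 35.9 kcal/mol for the 4-fluorophenyl member and 35.1 kcal/mol for the oxazol-2-yl member, a gap of 0.8 kcal/mol: too close to call. The 4-fluorophenyl member's barrier stands at 37.7 kcal/mol and the oxazol-2-yl member's at 36.1 kcal/mol in a conductor-like polarizable continuum model of toluene; the oxazol-2-yl member's is the lower by 1.6 kcal/mol. The barriers move by +1.8 kcal/mol for the 4-fluorophenyl member and by +1.0 kcal/mol for the oxazol-2-yl member between the gas phase and the conductor-like model of toluene; with its sign, as the oxazol-2-yl member's barrier less the 4-fluorophenyl member's, the gap reads -0.8 kcal/mol and then -1.6 kcal/mol: a move of 0.8 kcal/mol. Over 391 counted pairs, made of 284 reactions of this class, a barrier's move has a median size of 1.7 kcal/mol, a gap's move one of 0.2 kcal/mol, and eight of ten gaps move by no more than 0.5 kcal/mol; of the 226 pairs whose gap is called in the gas phase, the order in the conductor-like model of toluene is the same in 215, the reverse in none and too close to call in 11; this pair is one of those counted. If a further pair of this class is in question, carry the gap over from the gas phase to the conductor-like model of toluene unchanged and allow 0.5 kcal/mol, which covers eight cases of ten; the barriers themselves move at least twice as far: 1.7 kcal/mol in the median against 0.2 kcal/mol; what is counted is what the change of medium does to a pair's gap, not the error of the continuum model. Here the gap moves by 0.8 kcal/mol, which is beyond the allowance of 0.5 kcal/mol; and an order that cannot be called in the gas phase is called in the conductor-like model of toluene: the lower barrier is the oxazol-2-yl member's.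

How often such an estimate holds was counted on some computed cases of the class; for further cases it may hold less often.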